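Read from the drawn structures, the furan `CO[c:7]1[cH:8][cH:1][cH:3]o1` carries a methoxy group on C7, next to the ring oxygen, while C3, C1 and C8 each bear a hydrogen. Its partner `C=CC(=O)[CH:4]=[CH2:6]` has a ketone carbon attached to C4, with C6 as the methylene end; a second vinyl group sits on the other side of the carbonyl group and takes no part. In the product `C=CC(=O)[C@@H:4]1[CH2:6][C@H:3]2[CH:1]=[CH:8][C@:7]1(OC)O2` C7-C4 and C3-C6 are new bonds, and the ring oxygen bridges C7 and C3. The reacting atoms form a ring of six at the transition state, which is exo with the enone s-cis.

The forecaster reasoned that the methoxy group would feed electron density into the four-carbon unit and that the ketone would pull density out of the vinyl group. It reasoned that joining the methoxy-bearing carbon to the carbonyl-bearing carbon should let the path profit from this polarisation. The forecaster thought that the spectator vinyl group would make the enone somewhat less reactive than a simple methyl ketone. For the reaction energy, the forecaster argued that the furan would give up its ring stabilisation, and it reasoned that two sigma bonds replacing two pi bonds should still leave a drop in energy.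

A convention is needed before any energy: barriers are counted from the separated molecules; unless something else is named they are given in electronic energy, in the gas phase, at ωB97M-V/def2-TZVP//B3LYP-D3(BJ)/def2-SVP. In that convention the calculation gives a barrier of 12.1 kcal/mol in electronic energy above the separated molecules at ωB97M-V/def2-TZVP//B3LYP-D3(BJ)/def2-SVP in the gas phase. On the height of the saddle point, the blind forecast of 16.0 kcal/mol for the barrier in electronic energy above the separated molecules at ωB97M-V/def2-TZVP//B3LYP-D3(BJ)/def2-SVP in the gas phase lies 3.9 kcal/mol over the calculated value. The two sides of the step are separated by a reaction energy of -17.8 kcal/mol in electronic energy between the separate, relaxed molecules of the two sides at ωB97M-V/def2-TZVP//B3LYP-D3(BJ)/def2-SVP in the gas phase. The blind forecast of -13.0 kcal/mol for the reaction energy in electronic energy between the separate, relaxed molecules of the two sides at ωB97M-V/def2-TZVP//B3LYP-D3(BJ)/def2-SVP in the gas phase lies 4.8 kcal/mol over the calculated value.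

The same saddle point can be quoted in other kinds of energy. With vibrations in their ground state included, the optimised structures yield a barrier of 13.5 kcal/mol in electronic energy with zero-point energy above the separated molecules at ωB97M-V/def2-TZVP//B3LYP-D3(BJ)/def2-SVP in the gas phase. The enthalpy of activation is the difference in heat content between the transition state and its reference, that is, electronic energy plus zero-point and thermal terms. Here it comes out as a barrier of 12.8 kcal/mol in enthalpy above the separated molecules at ωB97M-V/def2-TZVP//B3LYP-D3(BJ)/def2-SVP in the gas phase. The next kind is free energy, with a barrier of 26.5 kcal/mol in free energy (harmonic, 1 atm) above the separated molecules at ωB97M-V/def2-TZVP//B3LYP-D3(BJ)/def2-SVP in the gas phase. Treating the low modes differently leads to a barrier of 26.9 kcal/mol in free energy (low modes after Grimme, 1 atm) above the separated molecules at ωB97M-V/def2-TZVP//B3LYP-D3(BJ)/def2-SVP in the gas phase. Changing the standard state as well leaves a barrier of 25.0 kcal/mol in free energy (low modes after Grimme, 1 M) above the separated molecules at ωB97M-V/def2-TZVP//B3LYP-D3(BJ)/def2-SVP in the gas phase.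

The remaining choice is the starting point of the count. The two molecules form a complex ahead of the saddle point, and from it the climb is a barrier of 16.9 kcal/mol in electronic energy above the complex of the two partners at ωB97M-V/def2-TZVP//B3LYP-D3(BJ)/def2-SVP in the gas phase. For the free energy from that same complex the computed value is a barrier of 20.6 kcal/mol in free energy (harmonic, 1 atm) above the complex of the two partners at ωB97M-V/def2-TZVP//B3LYP-D3(BJ)/def2-SVP in the gas phase. At the level of the geometries, counted from the complex of the two partners the barrier in electronic energy at B3LYP-D3(BJ)/def2-SVP in the gas phase is 7.8 kcal/mol higher than counted from the separated molecules. Keep basis-set superposition in mind: with a double-zeta basis, partners that sit close use each other's basis functions, so the complex and the saddle point both come out a few kcal/mol too low relative to the separated molecules.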